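Which bonds change in `N#C[C:6](C#N)=[CH:4][CH2:5][N:8]=[N+:2]=[N-:7]>>N#C[C:6](C#N)([CH:4]=[CH2:5])[N:7]=[N+:2]=[N-:8]`, and what is its barrier?

Two bonds have to be dealt with here: N7-C6 has to form and N8-C5 has to break. The step drawn here, read from left to right, is a [3,3]-sigmatropic shift of an allylic azide (Winstein rearrangement). The reactant is an open chain. C5 is a methylene carbon that carries the azide group through N8, and that group runs N8, N2, N7, with the formal plus charge on the central N2 and the formal minus charge on the outer N7. C5 is joined by a single bond to C4, a carbon bearing one hydrogen, and C4 is joined by a double bond to C6. C6 bears two cyano groups and no hydrogen. The six atoms C6, C4, C5, N8, N2 and N7 make up one chain, with C6 and N7 at its two ends. In the same step C4-C6 drops to a single bond and C5-C4 rises to a double bond. What is new in the product is the azide group on C6, attached through N7, with the formal minus charge on the outer N8, and a vinyl group on C6 that ends in the methylene carbon C5.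

Both barriers are electronic energies in the gas phase, counted from the reactant at its lowest located minimum, on geometries from B3LYP-D3(BJ)/def2-SVP. From B3LYP-D3(BJ)/def2-SVP to B3LYP-D3(BJ)/def2-TZVP this step's barrier goes from 32.3 kcal/mol to 30.7 kcal/mol: by -1.6 kcal/mol. In its class, 71 steps computed alike, the same change comes to -2.2 kcal/mol in the median and to between -2.6 kcal/mol and -1.6 kcal/mol in eight of ten: this step lies at the upper edge of that span. For a next step computed alike expect the barrier at B3LYP-D3(BJ)/def2-TZVP within 0.6 kcal/mol of its barrier at B3LYP-D3(BJ)/def2-SVP plus the class's median: eight of ten or more of the counted steps lay inside. Taken as it is, this step's barrier at B3LYP-D3(BJ)/def2-SVP misses the one at B3LYP-D3(BJ)/def2-TZVP by 1.6 kcal/mol; once the median is added the distance is 0.6 kcal/mol (the sum: 30.1 kcal/mol): within the allowance. This step is one of the 71 steps counted.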